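`N#Cc1ccc(/[C:8]([CH:1]=[CH2:9])=[CH:3]/[CH:2]=[C:5]=O)cc1`

The reacting ends of the chain carry a ketene group at C5 and a methylene end at C9, as the reaction shows: `N#Cc1ccc(/[C:8]([CH:1]=[CH2:9])=[CH:3]/[CH:2]=[C:5]=O)cc1>>N#Cc1ccc([C:8]2=[CH:1][CH2:9][C:5](=O)[CH:2]=[CH:3]2)cc1`. As drawn, from left to right, this step is a six-electron ring closure of a dienylketene to a cyclohexa-2,4-dienone. On the left stands an open chain of six carbons, running C9, C1, C8, C3, C2, C5, with three carbon-carbon double bonds: C1-C9, C3-C8 and C5-C2. C5 also holds the oxygen by a double bond, and that makes the ketene unit; C5 bears no hydrogen. C9 bears two hydrogens, while C1, C3 and C2 bear one each. C8 is the branch point of the chain and bears no hydrogen: it carries a benzene ring, and the cyano group stands para to C8 on that ring. On the right stands a six-membered ring built from those same six carbons, a cyclic ketone with its carbonyl at C5. C5-C9 is the new bond on the product side, and it closes the ring. No pair of atoms loses its bond in the drawing. Beside the new bond, the double bonds change places: C1-C9 drops to a single bond, C8-C1 rises to a double bond, C3-C8 drops to a single bond, C2-C3 rises to a double bond, and C5-C2 drops to a single bond. C9 is now a ring methylene between the carbonyl carbon C5 and C1. Each reaction energy is taken between the minima at the two ends of the path; only the level of the energy changes: the geometries are those of B3LYP-D3(BJ)/def2-SVP; the energies are electronic, in the gas phase. This step's reaction energy is -27.4 kcal/mol at B3LYP-D3(BJ)/def2-SVP and -25.1 kcal/mol at B3LYP-D3(BJ)/def2-TZVP; that is a shift of +2.3 kcal/mol. In this class, with 67 steps counted, the shift has its median at +2.7 kcal/mol; +2.2 kcal/mol to +3.1 kcal/mol holds eight of ten; this step is among those counted and lies inside that span. For a further step in this class, the class's rule gives its reaction energy at B3LYP-D3(BJ)/def2-TZVP as the one at B3LYP-D3(BJ)/def2-SVP plus 2.7 kcal/mol, usually to within 0.5 kcal/mol, as far as that span reaches from the median; that margin is on the change of level alone. This step by the rule: -27.4 kcal/mol plus 2.7 kcal/mol comes to -24.7 kcal/mol, against -25.1 kcal/mol at B3LYP-D3(BJ)/def2-TZVP, 0.4 kcal/mol away, inside the margin.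

How often such an estimate holds was counted on some computed cases of the class; for further cases it may hold less often.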